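What can be read off the drawing before any number is allowed in? The reaction as drawn is `N[C:9]#[N:7].C[CH:2]([N:6](N)N)[CH3:8]>>C[CH:2]=[CH2:8].N/[C:9](=[N:7]/[H])[N:6](N)N`. On the left stands `[N:7]#[C:9]N`, in which C9 carries an amino group and is joined to N7 by a triple bond. Its partner is `C[CH:2]([CH3:8])[N:6](N)N`, in which N6 carries two amino groups and sits on C2. C2 also bears two methyl groups, and one of them is C8, which holds H8. On the right stand `C=CC` and `[H]/N=C(/N)N(N)N`.

Which bonds have to change? N6-C9 forms and N7-H8 forms, while C8-H8 breaks and C2-N6 breaks. C2-C8 rises to a double bond, and C9-N7 goes from the triple bond drawn on the left to the double bond drawn on the right. At the transition state the reacting atoms form a ring of six atoms: C2, C8, H8, N7, C9 and N6.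

What would one expect from these structures alone? One would expect N6 to lean toward C9, because N6 should be a nucleophilic nitrogen and C9 should be the electrophilic site. The forecaster reasoned that this lean should push C2-N6 to stretch. The forecaster argued that N7 would be only weakly basic while the triple bond stood intact. It concluded that C2-N6 would change ahead of C8-H8. One would expect a path in two stages. The forecaster expected heavy-atom reorganization in the first of them and hydrogen transfer in the second. It reasoned that the transition state should be late, since C2-N6 would have to be largely broken and N6-C9 well formed before N7 could take the hydrogen. The forecaster reasoned that the barrier should pay for breaking a carbon-nitrogen bond and a carbon-hydrogen bond with a poor proton acceptor at hand.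

What has to be known to test any of that? An energy scale comes before everything else: the level is B3LYP-D3(BJ)/def2-SVP in the gas phase and the energies are given in electronic energy, unless something else is named; a barrier is counted from the complex of the two partners. The bonds need a measure too: charges are IAO charges and bond orders are Wiberg bond orders in the IAO basis. Four distances have to be read along the path: N6-C9, N7-H8, C8-H8 and C2-N6. A careful reader takes all four at each point and trusts none of them alone.

Look at the gap between N6 and C9, and at H8 between C8 and N7. At 49% of the stretch of the path in which the bonds change the electronic energy at B3LYP-D3(BJ)/def2-SVP in the gas phase is 43.9 kcal/mol above the complex of the two partners, with N6-C9 at 1.68 Å (bond order 0.56), N7-H8 at 1.83 Å (0.08), C8-H8 at 1.10 Å (0.86), C2-N6 at 1.68 Å (0.83).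

What is still missing? The place of the top of the path, and its height. The transition state comes at 74% of the stretch of the path in which the bonds change. The climb comes out as a 61.7 kcal/mol barrier in electronic energy above the complex of the two partners at B3LYP-D3(BJ)/def2-SVP in the gas phase. Beside it stands a 66.4 kcal/mol barrier in electronic energy above the complex of the two partners at ωB97M-V/def2-TZVP//B3LYP-D3(BJ)/def2-SVP in the gas phase. For the height of the climb, the blind forecast of 42.0 kcal/mol for the barrier in electronic energy above the complex of the two partners at B3LYP-D3(BJ)/def2-SVP in the gas phase lies 19.7 kcal/mol under the calculated value. The blind forecast that the transition state would be late does not hold: judged by how far the bond changes have come, the transition state is central.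

What do the four bonds look like once the top has been passed? Look again at H8 between C8 and N7, and at the gap between C2 and N6. At 75% of the stretch of the path in which the bonds change the electronic energy at B3LYP-D3(BJ)/def2-SVP in the gas phase is 61.5 kcal/mol above the complex of the two partners, with N6-C9 at 1.50 Å (bond order 0.88), N7-H8 at 1.34 Å (0.43), C8-H8 at 1.36 Å (0.46), C2-N6 at 1.98 Å (0.44). At 75% of that stretch the path is not yet at its end: the energy there lies 60.5 kcal/mol above the minimum at the product end of the path. The calculation gives a reaction energy of 1.0 kcal/mol in electronic energy between the minima at the two ends of the path at B3LYP-D3(BJ)/def2-SVP in the gas phase.

Do the bonds change together, or one after the other? Along the path N6-C9 changes before N7-H8; along the path C8-H8 lags behind N6-C9; along the path C2-N6 lags behind N6-C9.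

Where on the stretch does each bond reach its midway mark? N6-C9 is half changed at 47% of the stretch of the path in which the bonds change, and C2-N6 is half changed at 74% of that stretch. For the two bonds to H8, C8-H8 is half changed at 75% of that stretch, and N7-H8 is half changed at 76% of that stretch.

One question remains open to the sceptic, and it concerns the two bonds that break. As to their sequence, the blind forecast that C2-N6 would change before C8-H8 along the path stays open: the calculation does not settle it. The forecast that the path would run in two stages does not hold: the path runs in one stage.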